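In `O=[N+]([O-])[C:2]1=[CH:5][C:4](=O)[CH2:3]1>>O=[N+]([O-])[C:2]([CH:5]=[C:4]=O)=[CH2:3]`, C4-C3 has to break; which bonds have to form, and what becomes of the others?

As drawn, from left to right, this step is an electrocyclic ring opening of a cyclobutenone to a vinylketene.

The reactant is a four-membered carbon ring that holds one ketone carbon and one double bond. C4 carries the carbonyl oxygen, C3 is a methylene carbon joined to C4 and C2, C5 bears one hydrogen, and C2 bears the nitro group, whose nitrogen has a formal positive charge and one of whose oxygens has a formal negative charge. The product is an open chain. C4-C3 breaks, and no bond forms between atoms that were unbonded. C5-C2 drops to a single bond. C4-C5 rises to a double bond, and C4 stands between C5 and its oxygen with a double bond to each. C2-C3 rises to a double bond, with C3 as the methylene end of the chain.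

Both levels are run on one set of geometries, from B3LYP-D3(BJ)/def2-SVP; electronic energies in the gas phase are used throughout; a reaction energy is the difference between the reactant and the product, each at its lowest located minimum. The reaction energy of this step is -14.0 kcal/mol at B3LYP-D3(BJ)/def2-SVP, -14.4 kcal/mol at B3LYP-D3(BJ)/def2-TZVP; that is a shift of -0.4 kcal/mol. Over 919 counted steps of this class, the shift has a median of -1.8 kcal/mol, eight of ten from -2.9 kcal/mol to -0.7 kcal/mol; among those counted, this step lies over that span. With a further step of this class in hand, the class's rule gives that step's reaction energy at B3LYP-D3(BJ)/def2-TZVP as the one at B3LYP-D3(BJ)/def2-SVP less 1.8 kcal/mol, give or take 1.1 kcal/mol, as far as that span reaches from the median; such a margin covers the move from one level to the other and says nothing of the error left at the second. Applied to this step, the rule turns -14.0 kcal/mol into -15.8 kcal/mol (less 1.8 kcal/mol); at B3LYP-D3(BJ)/def2-TZVP the calculation gives -14.4 kcal/mol, 1.4 kcal/mol away, outside the margin.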